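Take the reaction `O=[N+]([O-])[C@H]1[C@H](C(F)(F)F)[C@@H:5]2[C:9](=O)[O:2][C@H:1]1[CH:7]=[CH:8]2>>O=[C:9]=[O:2].O=[N+]([O-])[C@H]1[C@H](C(F)(F)F)[CH:5]=[CH:8][CH:7]=[CH:1]1` and read off which groups sit on or next to its reacting atoms. As drawn, from left to right, this step is a retro-Diels-Alder loss of carbon dioxide from the bicyclic adduct of a 2-pyrone and an alkene.

What do you find at C5? It bears one hydrogen and is joined to the carbonyl carbon C9 and the alkene carbon C8, and its third carbon neighbour is the ring carbon with the trifluoromethyl group. And at C1? It also bears one hydrogen, it is joined to the ester oxygen O2 and the alkene carbon C7, and its third neighbour is the ring carbon with the nitro group. Those two substituted carbons are bonded to each other. The reactant `O=[C:9]1[O:2][C@H:1]2[CH:7]=[CH:8][C@@H:5]1[C@@H](C(F)(F)F)[C@@H]2[N+](=O)[O-]` therefore has C5 and C1 as bridgeheads, with three bridges of two atoms each between them: C9 and O2 form the ester bridge, C8 and C7 the alkene bridge, and the substituted carbons the third.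

Which bonds change? C5-C9 breaks and C1-O2 breaks in the same step, and the ester bridge departs as carbon dioxide. In that molecule, O2-C9 rises to a double bond. In the six-membered carbon ring left behind, C5-C8 and C7-C1 each rise to a double bond, and C8-C7 drops to a single bond. C5 and C1 are now alkene carbons, each with one hydrogen.

Barriers from the reactant at its lowest located minimum, in electronic energy, in the gas phase, on geometries optimised at B3LYP-D3(BJ)/def2-SVP. +7.1 kcal/mol: by so much this step's barrier moves from B3LYP-D3(BJ)/def2-SVP, 33.1 kcal/mol, to ωB97M-V/def2-TZVP, 40.2 kcal/mol. Eight of ten of the 244 steps of its class computed alike show a move between +6.3 kcal/mol and +7.3 kcal/mol, with a median of +6.9 kcal/mol: this step lies inside that span. For a next step of this class computed alike: add the class's median to the barrier at B3LYP-D3(BJ)/def2-SVP and allow for 0.6 kcal/mol: in eight of ten or more of these steps the sum lay that near the barrier at ωB97M-V/def2-TZVP. If nothing is added, this step's barrier at B3LYP-D3(BJ)/def2-SVP is 7.1 kcal/mol off the one at ωB97M-V/def2-TZVP; adding the median gives 40.0 kcal/mol and leaves 0.2 kcal/mol: within the allowance. None of the 244 steps counted is this step.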